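I start with the bonds: in `O=[S@:5](C1CCCC1)[O:6][CH2:7][CH:8]=[CH2:3]>>O=[S@@:5](C1CCCC1)([CH2:3][CH:8]=[CH2:7])=[O:6]`, C3-S5 has to form and C7-O6 has to break. As drawn, from left to right, this step is a [2,3] rearrangement of an allyl sulfinate to an allyl sulfone.

I read the left side. S5 carries the cyclopentyl group, a doubly bonded oxygen and O6. O6 is joined to C7, C7 to C8, and C8 is double-bonded to C3. Now the right side. S5 still holds the cyclopentyl group and that oxygen. O6 has lost C7 and stands on S5 by a double bond. C3 is now bound to S5. C3-C8 drops to a single bond. C8-C7 rises to a double bond. O6-S5 rises to a double bond. So the allyl chain leaves O6 at C7 and arrives on sulfur at C3, its other end.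

At the saddle point the reacting atoms S5, O6, C7, C8 and C3 form a ring of five atoms. The saddle point and the minima on both sides were optimised at B3LYP-D3(BJ)/def2-SVP, in the gas phase. Every other level here is a single point on those geometries.

I have three questions. How high is the barrier at the level of the geometries? What energy separates the two sides? How far do those two numbers differ at the other levels?

Barriers are counted from the reactant at its lowest located minimum; unless something else is named they are given in electronic energy, in the gas phase, at B3LYP-D3(BJ)/def2-SVP. The step carries a barrier of 35.3 kcal/mol in electronic energy above the reactant at its lowest located minimum at B3LYP-D3(BJ)/def2-SVP in the gas phase. It comes out with a 0.7 kcal/mol reaction energy in electronic energy between the separate, relaxed molecules of the two sides at B3LYP-D3(BJ)/def2-SVP in the gas phase.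

Now the other levels. Two of them share a basis set, and I take those in a row. I begin with M06-2X/6-311+G(d,p). What does the saddle point cost on these structures? The step carries a barrier of 41.1 kcal/mol in electronic energy above the reactant at its lowest located minimum at M06-2X/6-311+G(d,p)//B3LYP-D3(BJ)/def2-SVP in the gas phase. For the two sides I note a -0.9 kcal/mol reaction energy in electronic energy between the separate, relaxed molecules of the two sides at M06-2X/6-311+G(d,p)//B3LYP-D3(BJ)/def2-SVP in the gas phase. Going from B3LYP-D3(BJ)/def2-SVP to M06-2X/6-311+G(d,p)//B3LYP-D3(BJ)/def2-SVP, in electronic energy in the gas phase, raises the barrier, counted from the reactant at its lowest located minimum, by 5.8 kcal/mol.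

Next comes ωB97X-D/6-311+G(d,p), on that same basis set. I ask the same two questions. The saddle point stands at a barrier of 38.7 kcal/mol in electronic energy above the reactant at its lowest located minimum at ωB97X-D/6-311+G(d,p)//B3LYP-D3(BJ)/def2-SVP in the gas phase. The two sides come out with a -4.2 kcal/mol reaction energy in electronic energy between the separate, relaxed molecules of the two sides at ωB97X-D/6-311+G(d,p)//B3LYP-D3(BJ)/def2-SVP in the gas phase. Going from B3LYP-D3(BJ)/def2-SVP to ωB97X-D/6-311+G(d,p)//B3LYP-D3(BJ)/def2-SVP, in electronic energy in the gas phase, raises the barrier, counted from the reactant at its lowest located minimum, by 3.4 kcal/mol.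

That leaves ωB97M-V/def2-TZVP, with a basis set of its own. I go through it the same way. Here I write down a barrier of 36.3 kcal/mol in electronic energy above the reactant at its lowest located minimum at ωB97M-V/def2-TZVP//B3LYP-D3(BJ)/def2-SVP in the gas phase. Beside it goes a -13.5 kcal/mol reaction energy in electronic energy between the separate, relaxed molecules of the two sides at ωB97M-V/def2-TZVP//B3LYP-D3(BJ)/def2-SVP in the gas phase. Going from B3LYP-D3(BJ)/def2-SVP to ωB97M-V/def2-TZVP//B3LYP-D3(BJ)/def2-SVP, in electronic energy in the gas phase, moves the barrier, counted from the reactant at its lowest located minimum, by 1.0 kcal/mol, which counts as about the same.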